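`C[C:5]#[C:4]C.C[B:3](C)[Br:6]`

On the alkyne `C[C:5]#[C:4]C`, C4 and C5 each carry one methyl group and nothing else beyond the triple bond between them, so the two ends of that bond bear the same group. B3 of `C[B:3](C)[Br:6]` carries two methyl groups and Br6, and has three bonds in all. The step as drawn is `C[C:5]#[C:4]C.C[B:3](C)[Br:6]>>C/[C:5](=[C:4](\C)[Br:6])[B:3](C)C`. As drawn, from left to right, this step is a haloboration of an alkyne, boron and the halogen adding to one side over four centres. B3-Br6 breaks, and the bromine passes from boron to carbon. C5-B3 forms at one end of the alkyne, C4-Br6 forms at the other, and C5-C4 drops to a double bond. In the product `C[B:3](C)/[C:5](C)=[C:4](/C)[Br:6]`, C5 bears the dimethylboryl group beside its methyl group and C4 bears bromine beside its methyl group, with B3 and Br6 drawn on the same side of C5-C4. Both barriers are electronic energies in the gas phase, counted from the separated molecules, on geometries from B3LYP-D3(BJ)/def2-SVP. +2.2 kcal/mol: by so much this step's barrier moves from B3LYP-D3(BJ)/def2-SVP, 9.4 kcal/mol, to B3LYP-D3(BJ)/def2-TZVP, 11.6 kcal/mol. In its class 87 steps are computed alike, median move +4.1 kcal/mol; eight of ten of those steps lie between +2.8 kcal/mol and +5.2 kcal/mol: this step lies under the lower end of that span. For a next step of this class computed alike, add the class's median to its barrier at B3LYP-D3(BJ)/def2-SVP and allow 1.3 kcal/mol either way for the barrier at B3LYP-D3(BJ)/def2-TZVP: in eight of ten cases or more a counted step stayed within the allowance. Before anything is added, this step's two barriers stand 2.2 kcal/mol apart; counting the median in, the sum is 13.5 kcal/mol, the distance 1.9 kcal/mol: outside the allowance. The 87 steps counted include this step.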